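`C[C:10](=[O:6])[C:1](c1cccnc1)=[C:8]=[O:5].CO[C:4]#[CH:3]>>CO[c:4]1[c:8](=[O:5])[c:1](-c2cccnc2)[c:10](C)[o:6][cH:3]1`

`CC(C)[C:1]([C:10](C)=[O:6])=[C:8]=[O:5].CO[C:4]#[CH:3]>>CO[c:4]1[c:8](=[O:5])[c:1](C(C)C)[c:10](C)[o:6][cH:3]1`

Read from left to right, both reactions drawn here are of one class: each is a [4+2] cycloaddition of an alpha-oxoketene with an alkyne to a 4H-pyran-4-one.

The 3-pyridyl member and the isopropyl member differ at one place, the group on C1: a pyridine ring bound through a ring carbon in the one, a branched three-carbon group bound through its middle carbon in the other. The rest of the two drawings is the same. In each ketene, C1, C8 and O5 stand in a row, with C1-C8 and C8-O5 drawn double. C1 also carries an acetyl group, whose carbonyl carbon is C10 and whose oxygen is O6. The partner in both reactions is methoxyacetylene: a triple bond joins C3, which bears a hydrogen, to C4, which bears the methoxy group.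

Two bonds form, O6-C3 and C8-C4, and no bond breaks outright. O6-C10 drops to a single bond, and so does C1-C8. C3-C4 drops to a double bond, and C10-C1 rises to a double bond. The changed group sits on C1, an atom that takes on no new partner, and C1 is the direct neighbour of C8, which does.

Each product is a six-membered ring with one oxygen in it. The ring runs O6, C3, C4, C8, C1, C10. O5 stays on C8 as the ring ketone, the methoxy group stays on C4, and a methyl group stays on C10. C1 holds the 3-pyridyl group in the one product and the isopropyl group in the other.

The zero of both barriers is the separated molecules; the barriers are given in electronic energy, all of them at B3LYP-D3(BJ)/def2-SVP; both media use one set of geometries, optimised in the gas phase; a gap is called only where it is larger than 1.0 kcal/mol.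

In the gas phase the barrier is 19.1 kcal/mol for the 3-pyridyl member and 21.0 kcal/mol for the isopropyl member, a gap of 1.9 kcal/mol with the 3-pyridyl member as the lower.

The barriers in a conductor-like polarizable continuum model of acetonitrile are 21.3 kcal/mol for the 3-pyridyl member and 23.2 kcal/mol for the isopropyl member; the gap is 1.9 kcal/mol, and the lower barrier is the 3-pyridyl member's.

The 3-pyridyl member's barrier moves by +2.2 kcal/mol from the gas phase to the conductor-like model of acetonitrile, the isopropyl member's by +2.2 kcal/mol; the gap, the isopropyl member's barrier less the 3-pyridyl member's, stays at +1.9 kcal/mol: unchanged to the tenth.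

Taking the counted pairs of the class together, 301 pairs of 218 reactions, a barrier's move has a median size of 2.6 kcal/mol, a gap's move one of 0.4 kcal/mol, and eight of ten gaps move by no more than 0.7 kcal/mol; counted over the 196 pairs whose gap is called in the gas phase: the same order in the conductor-like model of acetonitrile in 170, the other order in 2, too close to call in 24; the count takes in this pair too.

When a further pair of the class is taken up, the estimate of the gap in the conductor-like model of acetonitrile is the gap in the gas phase, to within 0.7 kcal/mol in eight cases of ten; against a gap's 0.4 kcal/mol, a barrier's own median move is 2.6 kcal/mol: twice as much or more; none of these numbers says how accurate the continuum model is.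

This pair's gap moves by 0.0 kcal/mol, within the allowance of 0.7 kcal/mol; the order of the two holds, with the 3-pyridyl member the lower in the gas phase as in the conductor-like model of acetonitrile.

How often such an estimate holds was counted on some computed cases of the class; for further cases it may hold less often.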